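Two bonds have to form in `N#CC[C:8]#[N+:3][S-:2].C[C:4](C)=[N:7]C(F)(F)F>>C[C:4]1(C)[C:8](CC#N)=[N:3][S:2][N:7]1C(F)(F)F`: C8-C4 and S2-N7. Nothing breaks outright as drawn, but C4-N7 drops to a single bond, and C8-N3 is drawn triple on the left and double on the right. As drawn, from left to right, this step is a 1,3-dipolar cycloaddition of a nitrile sulfide to an imine. This way round is computed here as a rival to the other one; whether partners of these two kinds take it in an experiment is not said here. Let us name the two molecules on the board: partner A is `N#CC[C:8]#[N+:3][S-:2]`, which bears S2, N3 and C8, and partner B is `C[C:4](C)=[N:7]C(F)(F)F`, which bears C4 and N7. As drawn, N3 carries the formal positive charge and S2 the formal negative one. C4 carries two methyl groups, N7 a trifluoromethyl group, and C8 a methylene with a cyano group on it. The product, `CC1(C)C(CC#N)=NSN1C(F)(F)F`, is a five-membered ring.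

Let us write the open questions down. Does the path pass through an intermediate, or do the changes run in a single sweep? How far apart are the atoms at the saddle point, and how far has each new bond come? Which partner gives electrons? What does it cost to bend each partner into shape, and how high is the barrier?

Take the path itself: along the path the bonds change in one stage. For the saddle point, the optimised structure has lengths of 2.11 Å for C8-C4 and 2.56 Å for S2-N7 at the transition state. For the product we read C8-C4 at 1.55 Å at the product end of the path and S2-N7 at 1.77 Å. To say how far each new bond has come, we need a measure: by bond order is meant the Wiberg bond order in the IAO basis, by charge the IAO charge, at B3LYP-D3(BJ)/def2-SVP. C8-C4 has covered 39% of the way to its product bond order at the transition state, and S2-N7 has covered 29% of the way to its product bond order. On average the two forming bonds stand at 34% of their change in bond order, and this is an early transition state. What of the two bonds whose order goes down? We see a C8-N3 bond order of 2.05 at the transition state and a C4-N7 bond order of 1.47.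

Now, which partner gives electrons? The frontier orbitals give a lead: the gap from the HOMO of partner A to the LUMO of partner B at B3LYP-D3(BJ)/def2-SVP, 5.1 eV, is smaller than the gap from the HOMO of partner B to the LUMO of partner A at B3LYP-D3(BJ)/def2-SVP, 6.6 eV. The charges speak to this as well: partner A has given up 0.14 e of charge at the transition state, and partner B has taken up 0.14 e of charge at the transition state. At the sulfur end we compare S2 with a charge of -0.09 e at the reactant end of the path and S2 with a charge of 0.23 e at the transition state.

Now the energies. Unless something else is named, an energy here is an electronic energy at ωB97M-V/def2-TZVP on geometries from B3LYP-D3(BJ)/def2-SVP in the gas phase, and a barrier is counted from the complex of the two partners. What does bending cost? The electronic distortion energy of partner B at B3LYP-D3(BJ)/def2-SVP in the gas phase, 10.5 kcal/mol, is smaller than that of partner A, 19.3 kcal/mol. Against that stands an electronic interaction energy of -21.1 kcal/mol between the two distorted partners at the transition state at B3LYP-D3(BJ)/def2-SVP in the gas phase. The climb comes out as a 24.2 kcal/mol barrier in electronic energy above the complex of the two partners at ωB97M-V/def2-TZVP//B3LYP-D3(BJ)/def2-SVP in the gas phase. Where does the step end? The calculation closes it with a reaction energy of -30.0 kcal/mol in electronic energy between the minima at the two ends of the path at ωB97M-V/def2-TZVP//B3LYP-D3(BJ)/def2-SVP in the gas phase.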